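Start with the structure as drawn, `[H]/N=[C:4](\[N:9]=[C:6](/C)N)[N:2](C)C`. C4 is a guanidine-type carbon: it carries an imine nitrogen with its hydrogen, the dimethylamino nitrogen N2, and the bridging nitrogen N9. N9 is doubly bonded to C6, and C6 bears a methyl group and a primary amino group. N2 and C6 are thus both one atom away from the C4 and N9 pair.

The product is `C[C:6](N)([N:9]=[C:4]=N)[N:2](C)C`. Here the dimethylamino group has moved across. N2-C6 forms and N2-C4 breaks. C6-N9 drops to a single bond, which leaves C6 with four single bonds: to its methyl group, its amino group, N2 and N9. C4-N9 rises to a double bond, and C4 now stands between two doubly bonded nitrogens with nothing else attached. The whole change is `[H]/N=[C:4](\[N:9]=[C:6](/C)N)[N:2](C)C>>C[C:6](N)([N:9]=[C:4]=N)[N:2](C)C`.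

At the saddle point the reacting atoms N2, C4, N9 and C6 form a ring of four atoms. The geometry of this saddle point, and of the minima on both sides, was found at B3LYP-D3(BJ)/def2-SVP in the gas phase; each of the other levels is a single point on those structures.

For a chemist who meets such a step in a paper, the open questions are plain ones. How high is the climb for passing a dimethylamino group around a ring of four atoms? And how much does the answer depend on the level that is quoted with it?

A convention is needed before any energy: energies are given in electronic energy at B3LYP-D3(BJ)/def2-SVP in the gas phase, unless something else is named, and a barrier is counted from the minimum at the reactant end of the path.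

Now the shifts, taken level by level from the geometry's own. With the same basis set, going from B3LYP-D3(BJ)/def2-SVP to B3LYP/def2-SVP//B3LYP-D3(BJ)/def2-SVP, in electronic energy in the gas phase, raises the barrier, counted from the minimum at the reactant end of the path, by 2.4 kcal/mol. Next in line, going from B3LYP-D3(BJ)/def2-SVP to M06-2X/def2-TZVP//B3LYP-D3(BJ)/def2-SVP, in electronic energy in the gas phase, lowers the barrier, counted from the minimum at the reactant end of the path, by 2.0 kcal/mol. For the remaining level, going from B3LYP-D3(BJ)/def2-SVP to ωB97M-V/def2-TZVP//B3LYP-D3(BJ)/def2-SVP, in electronic energy in the gas phase, lowers the barrier, counted from the minimum at the reactant end of the path, by 2.7 kcal/mol.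

Then the barriers themselves, in the same order of levels: keeping the structures of the saddle point and of the minima on both sides as B3LYP-D3(BJ)/def2-SVP gave them, the barrier in electronic energy above the minimum at the reactant end of the path in the gas phase is 47.0 kcal/mol at B3LYP-D3(BJ)/def2-SVP, 49.4 kcal/mol at B3LYP/def2-SVP, 44.9 kcal/mol at M06-2X/def2-TZVP and 44.3 kcal/mol at ωB97M-V/def2-TZVP.

What does the step cost between its two ends? At the geometry's own level the calculation finds a reaction energy of 21.4 kcal/mol in electronic energy between the minima at the two ends of the path at B3LYP-D3(BJ)/def2-SVP in the gas phase. The single point beside it yields a reaction energy of 22.7 kcal/mol in electronic energy between the minima at the two ends of the path at B3LYP/def2-SVP//B3LYP-D3(BJ)/def2-SVP in the gas phase. The third level has a reaction energy of 17.7 kcal/mol in electronic energy between the minima at the two ends of the path at M06-2X/def2-TZVP//B3LYP-D3(BJ)/def2-SVP in the gas phase. The fourth comes out with a reaction energy of 18.8 kcal/mol in electronic energy between the minima at the two ends of the path at ωB97M-V/def2-TZVP//B3LYP-D3(BJ)/def2-SVP in the gas phase.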